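`Cl[C:9]#[N+:4][N-:1]c1ccccc1.O=C(C(F)(F)F)[CH:8]=[CH2:5]`

As drawn, a chlorine sits on C9 and a phenyl ring on N1 of one molecule, while the other carries a trifluoroacetyl group on C8, the inner carbon of its alkene, with C5 as a methylene end: `Cl[C:9]#[N+:4][N-:1]c1ccccc1.O=C(C(F)(F)F)[CH:8]=[CH2:5]>>O=C(C(F)(F)F)[C@@H:8]1[N:1](c2ccccc2)[N:4]=[C:9](Cl)[CH2:5]1`.

The step drawn here, read from left to right, is a 1,3-dipolar cycloaddition of a nitrile imine to an alkene.

What is each molecule? In `Cl[C:9]#[N+:4][N-:1]c1ccccc1`, three atoms form a chain, C9, N4 and N1. A triple bond joins C9 to N4, and a single bond joins N4 to N1. N4 bears a formal positive charge and N1 a formal negative charge. C9 holds only the chlorine beyond that chain, and N1 only the phenyl ring. In `[CH2:5]=[CH:8]C(=O)C(F)(F)F`, a ketone carbon bears the trifluoromethyl group and C8, and a double bond joins C8 to C5. C8 holds one hydrogen and C5 holds two.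

Which bonds change? Two bonds form: C9-C5 and N1-C8. C5-C8 drops to a single bond. N4-N1 is drawn as a single bond on each side of the arrow. No bond breaks.

What is new in the product, `O=C([C@H:8]1[CH2:5][C:9](Cl)=[N:4][N:1]1c1ccccc1)C(F)(F)F`? The two new bonds close a ring of five atoms, running C8, N1, N4, C9, C5. C8 now bears N1, the trifluoroacetyl group and one hydrogen, and it is a stereocentre as drawn. C5 is a ring methylene. C9 bears the chlorine and a double bond to N4, and N1 bears the phenyl ring. The formal charges are gone.

Geometries from B3LYP-D3(BJ)/def2-SVP; on them electronic energies in the gas phase, barriers from the complex of the two partners. The barriers here count from the complex to which the two molecules first bind: at B3LYP-D3(BJ)/def2-SVP it lies 9.5 kcal/mol below them, and from them the barrier would read -9.0 kcal/mol, a negative number. One caution: in a basis of this size each partner borrows the other's basis functions once the two are close, which lowers the complex and the transition state by a few kcal/mol against the separated molecules (basis-set superposition).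

This step's barrier reads 0.5 kcal/mol at B3LYP-D3(BJ)/def2-SVP and 0.8 kcal/mol at B3LYP-D3(BJ)/def2-TZVP, a move by +0.3 kcal/mol. In its class, 285 steps computed alike, the same change comes to +0.7 kcal/mol in the median and to between +0.1 kcal/mol and +1.5 kcal/mol in eight of ten: this step lies inside that span. For a next step of this class computed alike: add the class's median to the barrier at B3LYP-D3(BJ)/def2-SVP and allow for 0.8 kcal/mol: in eight of ten or more of these steps the sum lay that near the barrier at B3LYP-D3(BJ)/def2-TZVP. This step's own sum, 1.2 kcal/mol, misses its barrier at B3LYP-D3(BJ)/def2-TZVP by 0.4 kcal/mol: within the allowance; without the median added the miss is 0.3 kcal/mol; this step is one of the 285 steps counted.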